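A: Take a small ring with a methyl group and a fluorine atom on the same carbon: `C[C@:2]1(F)[CH:8]=[CH:1][O:3]1>>C/[C:2](F)=[CH:8]/[CH:1]=[O:3]`. C2 bears both groups and is also bonded to the ring oxygen O3 and to C8. C8 and C1 each carry one hydrogen and share the ring's double bond, and O3 closes the ring from C1 back to C2. Four atoms make up the ring as drawn.

B: And on the right-hand side?

A: The ring is gone, and an open chain runs from C2 through C8 and C1 to O3. O3-C2 breaks. C8-C2 rises to a double bond, C1-C8 drops to a single bond, and O3-C1 rises to a double bond.

B: What class of step is that?

A: The step drawn here, read from left to right, is a four-electron ring opening of a 2H-oxete.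

B: Where was its saddle point located?

A: The saddle point and the minima on both sides were optimised at B3LYP-D3(BJ)/def2-SVP. Each of the other levels, B3LYP-D3(BJ)/6-31G(d), M06-2X/def2-TZVP and ωB97M-V/def2-TZVP, is a single point on those geometries.

B: Then two questions stay open. How far does the barrier differ from one level to the next, and in which direction? And what does each level give for the whole step from ring to open chain?

A: Let us fix the count for the energies: barriers are counted from the reactant at its lowest located minimum; unless something else is named they are given in electronic energy, in the gas phase, at B3LYP-D3(BJ)/def2-SVP.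

B: Begin with the level nearest in name to the geometry's own.

A: In electronic energy in the gas phase, the change from B3LYP-D3(BJ)/def2-SVP to B3LYP-D3(BJ)/6-31G(d)//B3LYP-D3(BJ)/def2-SVP moves the barrier, counted from the reactant at its lowest located minimum, by 0.6 kcal/mol, which counts as about the same.

B: And with another functional and another basis set?

A: In electronic energy in the gas phase, the change from B3LYP-D3(BJ)/def2-SVP to M06-2X/def2-TZVP//B3LYP-D3(BJ)/def2-SVP raises the barrier, counted from the reactant at its lowest located minimum, by 6.8 kcal/mol.

B: The remaining level?

A: In electronic energy in the gas phase, the change from B3LYP-D3(BJ)/def2-SVP to ωB97M-V/def2-TZVP//B3LYP-D3(BJ)/def2-SVP raises the barrier, counted from the reactant at its lowest located minimum, by 3.7 kcal/mol.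

B: Now the barriers themselves, with the geometry's own level at the head and the others in that same order.

A: The barrier in electronic energy above the reactant at its lowest located minimum in the gas phase, always with the saddle point and the minima on both sides as optimised at B3LYP-D3(BJ)/def2-SVP, comes to 25.4 kcal/mol at B3LYP-D3(BJ)/def2-SVP, 24.8 kcal/mol at B3LYP-D3(BJ)/6-31G(d), 32.3 kcal/mol at M06-2X/def2-TZVP and 29.1 kcal/mol at ωB97M-V/def2-TZVP.

B: And the whole step, from ring to open chain, in the same order of levels?

A: For the open chain against the ring, the calculation has a reaction energy of -27.1 kcal/mol in electronic energy between the separate, relaxed molecules of the two sides at B3LYP-D3(BJ)/def2-SVP in the gas phase. Beside it stands a reaction energy of -27.5 kcal/mol in electronic energy between the separate, relaxed molecules of the two sides at B3LYP-D3(BJ)/6-31G(d)//B3LYP-D3(BJ)/def2-SVP in the gas phase. The next single point brings a reaction energy of -22.2 kcal/mol in electronic energy between the separate, relaxed molecules of the two sides at M06-2X/def2-TZVP//B3LYP-D3(BJ)/def2-SVP in the gas phase. The last single point leaves a reaction energy of -22.0 kcal/mol in electronic energy between the separate, relaxed molecules of the two sides at ωB97M-V/def2-TZVP//B3LYP-D3(BJ)/def2-SVP in the gas phase.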